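Let us put the two structures on the board and begin with what the forecaster could see. In front of it were the drawn molecules, the bonds that change, the level and the medium, and every number of the calculation stayed hidden from it.

The step drawn here, read from left to right, is a 1,3-dipolar cycloaddition of an azide to an alkyne.

Partner A is `[N-:6]=[N+:1]=[N:7]c1cccc(C(F)(F)F)c1`, which bears N1, N6 and N7, and partner B is `C[C:9]#[C:4]Br`, which bears C4 and C9.

We read the drawings first. In partner A the chain of three nitrogens runs from N7, which carries the aryl ring with its trifluoromethyl group, through N1, with the formal plus charge, to the terminal N6, with the formal minus charge. In partner B the triple bond joins C4, which carries the bromine, to C9, which carries the methyl group. Two bonds must form, N7-C4 and N6-C9. The product as drawn holds a five-membered ring of three nitrogens and two carbons.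

Now the forecaster's line of thought. The forecaster reasoned that no bond breaks outright in this step, so the cost should lie in bending the linear azide and the linear alkyne toward the ring. It thought the loss of conjugation would add to that cost as the new sigma bonds took over. The forecaster judged that these two costs would fix the height of the barrier, and it guessed a figure for that height.

The two ends of the alkyne came next. The forecaster reasoned that the bromine would polarize the alkyne, with C4 the more electrophilic carbon and C9 the more nucleophilic one. It reasoned that N6 should be the most electrophilic site of the azide, so the pairing of N6 with C9 should be the more advanced one and should have the shorter partial bond. N7-C4 was expected to lag, with a longer partial bond. The forecaster expected the gap between the two lengths to stay small, since one bromine and one methyl group should polarize the alkyne only mildly. It guessed a length for each partial bond on that reasoning. From those two lengths the forecaster concluded that the transition state would be central, with neither reactant-like nor product-like character.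

Now we turn to the calculation, and we begin with geometry. We take the aryl-bearing end of the azide to start with. The optimised structure has N7-C4 at 2.26 Å at the transition state. The forecast of 2.30 Å for N7-C4 was 0.04 Å too long, which counts as a hit. We move across to the terminal nitrogen and find N6-C9 at 2.15 Å. The forecast of 2.18 Å for N6-C9 was 0.03 Å too long, which counts as a hit. We write the two values next to each other. N7-C4 at the transition state, 2.26 Å, is longer than N6-C9, 2.15 Å. For scale, we add N7-C4 at 1.37 Å at the product end of the path and N6-C9 at 1.36 Å.

How far have these bonds come, then? Charges are IAO charges and bond orders are Wiberg bond orders in the IAO basis, at B3LYP-D3(BJ)/def2-SVP. The two forming bonds carry a bond order of 0.24 for N7-C4 at the transition state and a bond order of 0.29 for N6-C9. On the old bonds of the two partners we note a bond order of 2.13 for N1-N6 and a bond order of 2.45 for C4-C9. N7-C4 has covered 20% of the way to its product bond order. N6-C9 has covered 22% of the way to its product bond order. On average the two forming bonds stand at 21% of their change in bond order. The blind forecast that the transition state would be central does not hold: the transition state is early. We can also compare the two forming bonds directly. At the transition state, N6-C9 and N7-C4 are about equally far along, and the calculation assigns a synchronicity of 0.94 at the transition state. The path runs in one stage.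

Next we put the frontier orbitals on the board, taking the separated molecules. For partner A we mark the HOMO of partner A at -6.8 eV at B3LYP-D3(BJ)/def2-SVP and the LUMO of partner A at -1.5 eV at B3LYP-D3(BJ)/def2-SVP. For partner B we mark the HOMO of partner B at -6.9 eV at B3LYP-D3(BJ)/def2-SVP and the LUMO of partner B at 0.3 eV at B3LYP-D3(BJ)/def2-SVP. Crossing between the two partners, we get both gaps. The gap from the HOMO of partner A to the LUMO of partner B at B3LYP-D3(BJ)/def2-SVP, 7.1 eV, is larger than the gap from the HOMO of partner B to the LUMO of partner A at B3LYP-D3(BJ)/def2-SVP, 5.4 eV.

What remains is the energy. What follows is electronic energy at ωB97M-V/def2-TZVP on geometries from B3LYP-D3(BJ)/def2-SVP in the gas phase wherever nothing else is named, with each barrier counted from the separated molecules. We start with the whole step, for which the calculation gives a reaction energy in electronic energy between the separate, relaxed molecules of the two sides at ωB97M-V/def2-TZVP//B3LYP-D3(BJ)/def2-SVP in the gas phase that comes to -72.0 kcal/mol. Then we ask what it costs to distort each partner into its form at the saddle point. The electronic distortion energy of partner A at B3LYP-D3(BJ)/def2-SVP in the gas phase, 18.2 kcal/mol, is larger than that of partner B, 11.2 kcal/mol. Once distorted, the partners meet with an electronic interaction energy of -14.1 kcal/mol between the two distorted partners at the transition state at B3LYP-D3(BJ)/def2-SVP in the gas phase. The 18.2 kcal/mol of electronic energy to distort partner A, the 11.2 kcal/mol of electronic energy to distort partner B and the electronic interaction energy of -14.1 kcal/mol between them add up to the barrier of 15.3 kcal/mol in electronic energy above the separated molecules at B3LYP-D3(BJ)/def2-SVP in the gas phase.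

We come to the climb itself, the number this board has been heading toward. Here we write down a barrier in electronic energy above the separated molecules at ωB97M-V/def2-TZVP//B3LYP-D3(BJ)/def2-SVP in the gas phase that comes to 21.3 kcal/mol. The blind forecast of 26.0 kcal/mol for the barrier in electronic energy above the separated molecules at ωB97M-V/def2-TZVP//B3LYP-D3(BJ)/def2-SVP in the gas phase was 4.7 kcal/mol too high.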